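The first thought on seeing the structures would be of two molecules closing onto each other at two places. The step as drawn is `C1C[N+:6]([O-:2])=[CH:7]C1.FC[C:1]#[CH:5]>>FC[C:1]1=[CH:5][O:2][N:6]2CCC[C@H:7]21`. The step drawn here, read from left to right, is a 1,3-dipolar cycloaddition of a nitrone to an alkyne. In this step, partner A is `[O-:2][N+:6]1=[CH:7]CCC1`, which bears O2, N6 and C7, and partner B is `[CH:5]#[C:1]CF`, which bears C1 and C5. In partner A, a five-membered ring holds N6, which carries O2 and is double-bonded to C7, and three methylene groups complete that ring. In partner B, C5 is the terminal carbon of the triple bond and C1 bears the fluoromethyl group. As drawn, O2 meets the terminal carbon C5 and C7 meets the substituted carbon C1. Two bonds form, C7-C1 and O2-C5, in the same step. C1-C5 drops to a double bond and C7-N6 drops to a single bond. A new five-membered ring closes through O2, N6, C7, C1 and C5, fused to the ring that partner A brought along.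

The forecaster reasoned that the fluoromethyl group on C1 would act as a weak inductive acceptor and would lower the empty orbital of the triple bond a little. It concluded that this small push should leave the two forming bonds of fairly similar length at the transition state. The forecaster expected C7-C1 to be the shorter of the two, and it mistook C7 for the more nucleophilic end of partner A, which in a nitrone is the oxygen. It pictured O2 as the more electronegative end and expected a long distance to remain between O2 and C5. For the climb, the forecaster reasoned that an alkyne would be a stiffer and slower partner than an alkene. It judged that the ring of partner A would hold that molecule ready to react. It expected the complex of the two partners to add to the climb, and it pictured that complex as stabilised against the separated molecules. The forecaster reasoned that the transition state should be early, since the step should release a great deal of energy. Both forming bonds would then still be long against their final values, and both partners would stay close to their starting geometries.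

The reacting atoms form a ring of five atoms at the transition state. In the calculation, the path runs in one stage, through a saddle point with a single imaginary frequency of 398i cm-1. How long are the forming bonds there? The optimised structure has C7-C1 at 2.29 Å at the transition state; the forecast of 2.15 Å for C7-C1 was 0.14 Å too short, which counts as a hit. The other forming bond stands at O2-C5 at 1.98 Å; the forecast of 2.30 Å for O2-C5 was 0.32 Å too long. The guess that C7-C1 would be the shorter bond does not hold, and the lengths lie further apart than forecast. For scale, the path ends with C7-C1 at 1.51 Å at the product end of the path and O2-C5 at 1.34 Å.

Lengths are one measure of progress, and electron count is another. Bond orders are Wiberg bond orders in the IAO basis and charges are IAO charges, at B3LYP-D3(BJ)/def2-SVP. How far have the bonds come at the saddle point? The two new links carry a bond order of 0.30 for C7-C1 at the transition state and a bond order of 0.38 for O2-C5. Elsewhere in the reacting ring the structure has a bond order of 1.40 for C7-N6, a bond order of 2.45 for C1-C5 and a bond order of 1.21 for O2-N6. C7-C1 has made 30% of its change in bond order, and O2-C5 has made 34% of its change in bond order. On average the two forming bonds stand at 32% of their change in bond order, and the structure has a synchronicity of 0.94 at the transition state. The blind forecast that the transition state would be early holds: the saddle point is early.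

What of the electrons passing between the two molecules? Partner A has the HOMO of partner A at -5.8 eV at B3LYP-D3(BJ)/def2-SVP and the LUMO of partner A at -0.4 eV at B3LYP-D3(BJ)/def2-SVP. Partner B has the HOMO of partner B at -7.8 eV at B3LYP-D3(BJ)/def2-SVP and the LUMO of partner B at 0.1 eV at B3LYP-D3(BJ)/def2-SVP. Across the two molecules, the gap from the HOMO of partner A to the LUMO of partner B at B3LYP-D3(BJ)/def2-SVP, 5.9 eV, is smaller than the gap from the HOMO of partner B to the LUMO of partner A at B3LYP-D3(BJ)/def2-SVP, 7.4 eV. At the saddle point, partner A has given up 0.12 e of charge at the transition state, and partner B has taken up 0.12 e of charge at the transition state.

How high is the climb, and where does the path end? What follows is enthalpy at ωB97M-V/def2-TZVP on geometries from B3LYP-D3(BJ)/def2-SVP in the gas phase, with each barrier counted from the complex of the two partners, wherever nothing else is named. The step closes with a -44.0 kcal/mol reaction energy at ωB97M-V/def2-TZVP//B3LYP-D3(BJ)/def2-SVP in the gas phase, in enthalpy, between the minima at the two ends of the path. A continuum medium enters next: the barrier, counted from the separated molecules, rises by 2.7 kcal/mol on the way from the gas phase into the SMD (solvation model based on density) continuum model of toluene, at B3LYP-D3(BJ)/def2-SVP, in electronic energy. For the second medium, the barrier, counted from the separated molecules, rises by 4.6 kcal/mol on the way from the gas phase into the SMD (solvation model based on density) continuum model of acetonitrile, at B3LYP-D3(BJ)/def2-SVP, in electronic energy. The climb from the complex remains to be read. Level after level on the same structures (the saddle point and the minima on both sides, from B3LYP-D3(BJ)/def2-SVP), the barrier in enthalpy above the complex of the two partners in the gas phase reads 14.3 kcal/mol at B3LYP-D3(BJ)/def2-SVP, 17.2 kcal/mol at B3LYP-D3(BJ)/def2-TZVP, 18.4 kcal/mol at M06-2X/def2-TZVP, 12.3 kcal/mol at PBE0-D3(BJ)/def2-SVP and 17.3 kcal/mol at ωB97M-V/def2-TZVP. The blind forecast of 17.0 kcal/mol for the barrier in enthalpy above the complex of the two partners at ωB97M-V/def2-TZVP//B3LYP-D3(BJ)/def2-SVP in the gas phase was 0.3 kcal/mol too low, which counts as a hit.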